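The groups beside the reacting atoms can be read directly from the drawing of the step, `CC[C:2](/[CH:8]=[N:4]/c1ccccc1F)=[N+:7]=[N-:1]>>CC[c:2]1[cH:8][n:4](-c2ccccc2F)[n:1][n:7]1`. As drawn, from left to right, this step is a ring closure of an alpha-diazoimine to a 1,2,3-triazole. In the reactant, C2 carries an ethyl group and the diazo unit, in which the central nitrogen N7 has a formal positive charge and the terminal nitrogen N1 a formal negative charge. C2 is joined by a single bond to C8, a carbon with one hydrogen. C8 is double-bonded to the imine nitrogen N4, which carries an ortho-fluorophenyl group. The one bond drawn as new is N4-N1, between the imine nitrogen and the terminal diazo nitrogen. In the same step, N4-C8 and C2-N7 drop to single bonds and C8-C2 gains double-bond character. The new bond closes a five-membered ring of C2, C8, N4, N1 and N7 in the product, `CC[c:2]1[cH:8][n:4](-c2ccccc2F)[n:1][n:7]1`, where N4 now bears bonds to C8, N1 and the aryl ring, and no formal charge remains on N7 or N1. The two barriers are taken from the minimum at the reactant end of the path; one level serves throughout, B3LYP-D3(BJ)/def2-SVP in the gas phase, for geometries and harmonic frequencies too; in this class one molecule passes through the saddle point. Vibrations keep half a quantum each even at absolute zero: the zero-point energy; its change on the way to the saddle point goes into the barrier. -0.3 kcal/mol: that is the correction of this step, whose barrier is 6.1 kcal/mol in electronic energy and 5.8 kcal/mol with zero-point energy. In the 39 steps counted for this class the median correction is -0.2 kcal/mol, four in five from -0.3 kcal/mol to -0.1 kcal/mol; this step's correction lies at the lower end of that range. Take 0.2 kcal/mol off a further step's electronic barrier to estimate its barrier with zero-point energy; of the class's counted steps at least four in five lay within the margin, 0.1 kcal/mol. For this step the median correction gives 5.9 kcal/mol, the computed barrier 5.8 kcal/mol: a gap of 0.1 kcal/mol, inside the margin.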